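The bonds to be made in `C[Si](C)(C)[N:2]=[N+:9]=[N-:3].C1COC([C:1]#[CH:4])O1>>C[Si](C)(C)[n:2]1[n:9][n:3][c:1](C2OCCO2)[cH:4]1` are N2-C4 and N3-C1.

As drawn, from left to right, this step is a 1,3-dipolar cycloaddition of an azide to an alkyne.

Which molecules carry these atoms? The azide `C[Si](C)(C)[N:2]=[N+:9]=[N-:3]` is trimethylsilyl azide: a silicon atom with three methyl groups is bonded to N2, and the chain of three nitrogens runs on through N9, with a formal positive charge, to N3, with a formal negative charge. The alkyne `[CH:4]#[C:1]C1OCCO1` has a triple bond between C4 and C1. C4 bears a hydrogen. C1 is bonded to a five-membered ring of three carbons and two oxygens, at the ring carbon that lies between the two oxygens.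

Which end of the azide meets which end of the alkyne? The silicon-bearing N2 is joined to the hydrogen-bearing C4, and the terminal N3 to C1, the carbon with the oxygen ring.

What is new in the product? `C[Si](C)(C)[n:2]1[cH:4][c:1](C2OCCO2)[n:3][n:9]1` contains a five-membered ring of three nitrogens and two carbons, with C4 lying between N2 and C1, and the formal charges on N9 and N3 are gone.

The geometries come from B3LYP-D3(BJ)/def2-SVP; the barriers, electronic energies in the gas phase, count from the complex of the two partners. 23.7 kcal/mol at B3LYP/def2-SVP, 24.4 kcal/mol at B3LYP-D3(BJ)/def2-SVP: this step's barrier moves by +0.7 kcal/mol between the two. The median move among 93 steps of its class computed alike is -1.0 kcal/mol; the middle eight tenths reach from -1.9 kcal/mol to +0.4 kcal/mol: this step lies over the upper end of that span. The median move of the class, -1.0 kcal/mol, falls short of the allowance in size, so the allowance weighs more; for a next step of this class computed alike, add the class's median to its barrier at B3LYP/def2-SVP and allow 1.4 kcal/mol either way for the barrier at B3LYP-D3(BJ)/def2-SVP: in the class itself that held for eight of ten or more of the steps. Left as it stands, this step's 23.7 kcal/mol at B3LYP/def2-SVP lies 0.7 kcal/mol from its barrier at B3LYP-D3(BJ)/def2-SVP; once the median is added the distance is 1.7 kcal/mol (the sum: 22.7 kcal/mol): outside the allowance; on this step the median added makes the miss larger, not smaller. This step is not among the 93 steps counted.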